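`C=C(OC)/[CH:4]=[CH:2]\[CH:3]=[CH:9]/[CH3:1]>>C=C(OC)[CH2:4]/[CH:2]=[CH:3]\[CH:9]=[CH2:1]`

`C=C(C(=O)OC)/[CH:4]=[CH:2]\[CH:3]=[CH:9]/[CH3:1]>>C=C(C(=O)OC)[CH2:4]/[CH:2]=[CH:3]\[CH:9]=[CH2:1]`

Each of the two reactions drawn here, read from left to right, is a [1,5]-sigmatropic hydrogen shift.

The methoxy member and the methoxycarbonyl member differ in one group only: the carbon bonded to C4 and to the terminal methylene bears a methoxy group in the methoxy member and a methoxycarbonyl group in the methoxycarbonyl member. The methoxy group is attached through its oxygen, the methoxycarbonyl group through its carbonyl carbon. Apart from that group, the two reactants are drawn alike. Each is an open-chain conjugated triene on seven carbons: the terminal methylene, the substituted carbon, then C4, C2, C3 and C9, and finally the methyl carbon C1, which carries H1. In both reactions, H1-C1 breaks and H1-C4 forms. Along the chain between these two atoms, C2-C4 drops to a single bond, C3-C2 rises to a double bond, C9-C3 drops to a single bond and C1-C9 rises to a double bond. The changed group stands on neither C1 nor C4 but on the carbon next to C4. That carbon keeps its drawn double bond to the terminal methylene. In each product, C4 is a methylene carbon between the substituted carbon and a conjugated diene, and C1 is the terminal methylene of that diene.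

No structure is optimised anew for the other kind of energy: geometries and harmonic frequencies are those of B3LYP-D3(BJ)/def2-SVP; either member's barrier starts from the reactant at its lowest located minimum; gaps of 1.0 kcal/mol or less are left uncalled; the barriers are told at B3LYP-D3(BJ)/def2-SVP, in the gas phase, all of them; a free energy here means 298.15 K and an ideal gas at 1 atm for every molecule. In electronic energy one finds a barrier of 39.2 kcal/mol for the methoxy member and of 37.1 kcal/mol for the methoxycarbonyl member; the gap is 2.1 kcal/mol, and the lower barrier is the methoxycarbonyl member's. In free energy, the methoxy member has a barrier of 37.3 kcal/mol and the methoxycarbonyl member one of 35.4 kcal/mol; the gap is 1.9 kcal/mol, and the lower barrier is the methoxycarbonyl member's. The change from electronic energy to free energy moves the methoxy member's barrier by -1.9 kcal/mol and the methoxycarbonyl member's by -1.7 kcal/mol; with its sign, as the methoxycarbonyl member's barrier less the methoxy member's, the gap reads -2.1 kcal/mol and then -1.9 kcal/mol: a move of 0.2 kcal/mol. For the 146 pairs counted in this class, which 105 reactions make up, the same change of the kind of energy moves a barrier by 1.7 kcal/mol in the median and a pair's gap by 0.3 kcal/mol, sizes without sign; eight of ten gaps move by 0.8 kcal/mol or less; among the 58 pairs with a called gap in electronic energy the order is the same in free energy for 53, the other way round for none and too close to call for 5; this pair is among those counted. Turning to a further pair of the class, the gap in free energy is usually found within 0.8 kcal/mol of the gap in electronic energy; a single barrier is another matter: its median move, 1.7 kcal/mol, is at least twice the gap's, 0.3 kcal/mol; these numbers leave aside how near the harmonic treatment comes to the truth. This pair's own move of the gap, 0.2 kcal/mol, lies within the 0.8 kcal/mol of eight in ten; and the order stands: the lower barrier is the methoxycarbonyl member's in electronic energy and in free energy.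

How often such an estimate holds was counted on some computed cases of the class; for further cases it may hold less often.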